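`C=C[NH+:8]([O-:1])[CH:4]=C`

Two bonds carry this step, so start with them. C4-O1 forms, and N8-C4 breaks. Look at the starting structure, `C=C[NH+:8]([O-:1])[CH:4]=C`. N8 bears a formal positive charge and holds four partners: a hydrogen, the oxygen O1 with its formal negative charge, and two vinyl groups. C4 is the carbon of one vinyl group that is attached to N8. Now look at the other end, `C=C[NH:8][O:1][CH:4]=C`. What has happened to the vinyl group? It has left N8 and sits on O1, and both formal charges are gone. O1 remains attached to N8 throughout, and the second vinyl group and the hydrogen stay where they were.

Which atoms take part at the saddle point? Only O1, N8 and C4, and there the reacting atoms form a ring of three atoms. You can write the whole event as `C=C[NH+:8]([O-:1])[CH:4]=C>>C=C[NH:8][O:1][CH:4]=C`.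

Now you need an energy, and an energy needs a convention. Here it is: the level is B3LYP-D3(BJ)/def2-SVP in the gas phase and the energies are given in electronic energy, unless something else is named; a barrier is counted from the minimum at the reactant end of the path. The saddle point and the minima on both sides of it were optimised at that level, and each other level is a single point on those same structures.

So what is open? How high is the climb from the reactant minimum to the saddle point? What do the other two levels make of it? And what does each level say about the energy between the two end minima?

Take the barriers as one row of three: the barrier in electronic energy above the minimum at the reactant end of the path in the gas phase, always with the saddle point and the minima on both sides as optimised at B3LYP-D3(BJ)/def2-SVP, comes to 27.3 kcal/mol at B3LYP-D3(BJ)/def2-SVP, 30.0 kcal/mol at M06-2X/def2-TZVP and 30.1 kcal/mol at ωB97M-V/def2-TZVP.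

Next, the reaction energies, level by level in the same order. At the geometry's own level you get a reaction energy of -31.7 kcal/mol in electronic energy between the minima at the two ends of the path at B3LYP-D3(BJ)/def2-SVP in the gas phase. The second level returns a reaction energy of -26.8 kcal/mol in electronic energy between the minima at the two ends of the path at M06-2X/def2-TZVP//B3LYP-D3(BJ)/def2-SVP in the gas phase. The third one yields a reaction energy of -26.9 kcal/mol in electronic energy between the minima at the two ends of the path at ωB97M-V/def2-TZVP//B3LYP-D3(BJ)/def2-SVP in the gas phase.

How does the barrier move when you leave the geometry's own level? For the second level, in electronic energy in the gas phase, the change from B3LYP-D3(BJ)/def2-SVP to M06-2X/def2-TZVP//B3LYP-D3(BJ)/def2-SVP raises the barrier, counted from the minimum at the reactant end of the path, by 2.7 kcal/mol. For the third, in electronic energy in the gas phase, the change from B3LYP-D3(BJ)/def2-SVP to ωB97M-V/def2-TZVP//B3LYP-D3(BJ)/def2-SVP raises the barrier, counted from the minimum at the reactant end of the path, by 2.8 kcal/mol.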